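For the step `C[C:6]1=[CH:8][CH2:2][S:7](=O)(=O)[CH2:10][CH:1]=[C:3]1C1OCCO1>>C/[C:6]([CH:8]=[CH2:2])=[C:3](\C1OCCO1)[CH:1]=[CH2:10].O=[S:7]=O`, with C2-S7 and C10-S7 to be broken and no new link to be made between separate atoms, what is the barrier and where does it lie among the steps of its class?

The step drawn here, read from left to right, is a cheletropic loss of sulfur dioxide from a 2,7-dihydrothiepine 1,1-dioxide to a hexa-1,3,5-triene whose middle double bond is cis along the chain. In the triene that forms, the chain runs cis through the middle double bond, so the two other groups on that bond, one of them a methyl group, stand cis to each other; whether the bond is labelled E or Z depends only on the priority ranks of its groups.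

Two bonds break, C2-S7 and C10-S7, and no bond forms between atoms that are unbonded in the reactant. The reactant `C[C:6]1=[CH:8][CH2:2][S:7](=O)(=O)[CH2:10][CH:1]=[C:3]1C1OCCO1` is a seven-membered ring made of S7, C2, C8, C6, C3, C1 and C10. S7 carries two oxygen atoms, each drawn with a double bond, and is joined in the ring to two methylene carbons, C2 and C10. C2 is bonded to C8, and C10 to C1; C8 and C1 each carry one hydrogen atom. The ring holds two carbon-carbon double bonds, one between C8 and C6 and one between C1 and C3, and a single bond links C6 to C3. C6 bears a methyl group. C3 bears a five-membered ring of two oxygen and three carbon atoms, attached through the carbon that lies between the two oxygens. C2-C8, C1-C10 and C6-C3 each rise to a double bond, and C8-C6 and C3-C1 each drop to a single bond. S7 departs with its two oxygen atoms as `O=S=O`. The open chain `[CH2:2]=[CH:8]/[C:6](C)=[C:3](\[CH:1]=[CH2:10])C1OCCO1` has three double bonds in a row along six carbons, with C2 and C10 as methylene ends that bear no sulfur.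

Electronic energies in the gas phase, barriers from the reactant at its lowest located minimum; both levels on geometries from B3LYP-D3(BJ)/def2-SVP. Between B3LYP/def2-SVP and B3LYP-D3(BJ)/def2-SVP this step's barrier moves by +2.2 kcal/mol: from 21.7 kcal/mol to 23.9 kcal/mol. In its class 137 steps are computed alike, median move +1.6 kcal/mol; the middle eight tenths reach from +0.9 kcal/mol to +1.8 kcal/mol: this step lies over the upper end of that span. The class's median added to the barrier at B3LYP/def2-SVP estimates the barrier at B3LYP-D3(BJ)/def2-SVP for a next step computed alike, 0.7 kcal/mol being the allowance: eight of ten or more of the counted steps lay inside. The bare distance between this step's two barriers is 2.2 kcal/mol; counting the median in, the sum is 23.3 kcal/mol, the distance 0.6 kcal/mol: within the allowance; the allowance is the longer of the span's two sides from the median, so a step beyond the end nearer the median can still lie within the allowance. The 137 steps counted include this step. This step's barrier is better taken from ωB97M-V/def2-TZVP, which on the same geometries gives 41.1 kcal/mol.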